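The bonds to break in `C[C@H]1[C@@H](S(C)(=O)=O)[C@@H:4]2[C:1](=O)[O:2][C@H:7]1[CH:6]=[CH:3]2>>O=[C:1]=[O:2].C[C@H]1[C@@H](S(C)(=O)=O)[CH:4]=[CH:3][CH:6]=[CH:7]1` are C4-C1 and C7-O2, and no new link between separate atoms has to be made. The reactant is a cyclic ester built on a carbon ring of six atoms. C4 and C7 are ring members, and the ester unit spans them: C4 carries the carbonyl carbon C1, C7 carries the ester oxygen O2, and C1 and O2 are joined to each other. One path round the carbon ring from C4 to C7 runs through C3 and C6, which share a double bond, with C3 on C4 and C6 on C7. The other path runs through two saturated carbons. The one next to C4 carries a methylsulfonyl group, and the one next to C7 carries a methyl group. C4 and C7 each bear one hydrogen. As C4-C1 and C7-O2 break, C1 and O2 depart as carbon dioxide, in which O2-C1 rises to a double bond. In the carbon ring, C4-C3 and C6-C7 each rise to a double bond and C3-C6 drops to a single bond. C4 and C7 now each bear a double bond in place of the ester link.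

For this reaction's class there is a card (a summary in numbers, counted over reactions of one class), made from 42 reactions that we computed ourselves; as drawn, each is a retro-Diels-Alder loss of carbon dioxide from the bicyclic adduct of a 2-pyrone and an alkene; all of them start from the adduct of a 2-pyrone and a 1,2-disubstituted alkene. At ωB97M-V/def2-TZVP//B3LYP-D3(BJ)/def2-SVP in the gas phase, all energies are electronic; a barrier counts from the minimum at the reactant end of the path. The card's barriers: median 38.3 kcal/mol; eight in ten from 35.5 kcal/mol to 39.2 kcal/mol. For a member left out, the estimate by the others' median lies 1.2 kcal/mol from its calculated barrier on the mean; it comes within two kcal/mol for 76% of the members. The other members' median gives this reaction 38.3 kcal/mol. This reaction's own calculation finds a barrier of 38.3 kcal/mol. Against the card's middle eight tenths this barrier lies inside the span. The estimate came out exactly right, to the tenth; the card's mean error is 1.2 kcal/mol. At the saddle point, the card has C4-C1 between 1.77 Å and 1.89 Å in eight of ten reactions and estimates 1.79 Å; calculated: 1.79 Å; the card has C7-O2 between 2.08 Å and 2.22 Å in eight of ten reactions and estimates 2.18 Å; calculated: 2.21 Å.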